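What can be read off the drawings before any number is asked for? The methyl member is `C[C:9](=[CH:3]/N)/[C:8](C)=[C:4](\C)N`, the hydroxy member `C[C:9](/[C:8](O)=[C:4](\C)N)=[CH:3]/N`. Each is a chain of four carbon atoms, C3, C9, C8 and C4, with an amino group on C3, a methyl group on C9, and both a methyl and an amino group on C4. Between reactant and product C4-C3 forms, and a ring of four atoms results. C8-C4 drops to a single bond, C9-C3 drops to a single bond, and C8-C9 rises to a double bond. The one position that varies is C8. It sits next to C4, one of the two atoms that gain the new bond, and it gains no new neighbour itself. The products are `CC1=C(C)C(C)(N)C1N` and `CC1=C(O)[C@](C)(N)[C@@H]1N`.

What would one say from the structures alone? The forecaster reasoned that a hydroxy group and an amino group at the two ends of one double bond would push electron density into the same bond and would not reinforce each other. It reasoned that at the saddle point the hydroxy lone pair would turn toward the developing double bond, while the amino group on the neighbouring carbon would leave conjugation. The forecaster concluded that this relief should favour the saddle point of the hydroxy member over its reactant. The methyl group was thought to offer no such effect. The forecaster judged that the influence of a group on an inner carbon of the diene would be real without being dominant.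

What has to be fixed before a barrier means anything? The convention: energies are given in electronic energy at B3LYP-D3/TZVP in the gas phase, unless something else is named, and a barrier is counted from the reactant as the data set optimised it on its own. The energies are the RGD1 data set's own, at B3LYP-D3/TZVP; the set assigned each saddle point to its reaction with a trained classifier and reports no path followed from any of them at a DFT level; bond orders and charges are ours, at B3LYP-D3(BJ)/def2-SVP on the data set's geometries.

Which member has the lower barrier? On that question, the blind forecast that the hydroxy member would have the lower barrier holds: the barrier in electronic energy at B3LYP-D3/TZVP in the gas phase (above the reactant as the data set optimised it on its own) for the hydroxy member, 42.7 kcal/mol, is lower than that for the methyl member, 44.0 kcal/mol. How wide is the gap? The calculation gives this answer: the barrier in electronic energy at B3LYP-D3/TZVP in the gas phase (above the reactant as the data set optimised it on its own) of the hydroxy member lies 1.3 kcal/mol below that of the methyl member. On the size of that gap, the blind forecast of 2.0 kcal/mol for the gap by which the hydroxy member would lie below the other, both barriers taken in electronic energy at B3LYP-D3/TZVP in the gas phase (above the reactant as the data set optimised it on its own), came out 0.7 kcal/mol too large, which counts as a hit.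

What do the two saddle points look like? A word on terms comes next: by bond order is meant the Wiberg bond order in the IAO basis, by charge the IAO charge, at B3LYP-D3(BJ)/def2-SVP on the data set's geometries. C4 stands beside the varied group, and there the charge on C4 at the transition state of the hydroxy member, 0.09 e, is more negative than that at the transition state of the methyl member, 0.12 e. At the other atom of the new bond, the charge on C3 at the transition state of the methyl member, -0.07 e, is more negative than that at the transition state of the hydroxy member, -0.04 e. As to where each saddle point lies between its two sides, the transition state is central in both members. What does each ring closure cost between the two sides? The calculation finds that the reaction energy in electronic energy at B3LYP-D3/TZVP in the gas phase (between the molecules of the two sides, each as the data set optimised it on its own) for the methyl member, 13.2 kcal/mol, is lower than that for the hydroxy member, 15.4 kcal/mol.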